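`COC(=O)[N-:4]/[N+:1](C)=[N:6]/C.COC(=O)[CH:2]=[CH2:5]>>COC(=O)[N:4]1[N:1](C)[N:6](C)[C@H:2](C(=O)OC)[CH2:5]1`

`C/[N:6]=[N+:1](\C)[N-:4]C(=O)C(F)(F)F.COC(=O)[CH:2]=[CH2:5]>>COC(=O)[C@@H:2]1[N:6](C)[N:1](C)[N:4](C(=O)C(F)(F)F)[CH2:5]1`

The pair shown is made of two reactions of a single class: from left to right as drawn, a 1,3-dipolar cycloaddition of an azimine to an alkene each time.

What stays the same in both reactions is the alkene and the three-nitrogen chain that meets it. On the left-hand side of the methoxycarbonyl member and of the trifluoroacetyl member alike, two separate molecules stand. One is the alkene, with an ester group on C2 and a methylene end at C5. The other is an open chain N4, N1, N6, in which N1 carries a methyl group and a formal positive charge, N6 carries a methyl group and is double-bonded to N1, and N4 carries a formal negative charge. On the right-hand side of each member stands a single neutral molecule built on a five-membered ring. That ring runs N4, N1, N6, C2, C5 and back to N4. The right-hand side has two bonds that the left-hand side lacks: a new bond N6-C2 and a new bond N4-C5. N6-N1 drops to a single bond, C2-C5 drops to a single bond, and the formal charges on N1 and N4 are gone. The one group that is changed stands on N4: a methoxycarbonyl group in the methoxycarbonyl member, a trifluoroacetyl group in the trifluoroacetyl member. Its carbonyl carbon is bonded directly to N4 on both sides. The group therefore stands on an atom whose bonds change: on the left at the charged end of the chain, on the right on the ring nitrogen between N1 and C5.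

Only the medium changes; the reaction energies stay electronic and at B3LYP-D3(BJ)/def2-SVP; either member's reaction energy is a difference between the separate, relaxed molecules of the two sides: right-hand side less left-hand side; the same structures, those optimised in the gas phase, are used in both media; which member has the lower, that is the more negative, reaction energy is said only for differences above 1.0 kcal/mol. In the gas phase the reaction energy of the methoxycarbonyl member is -41.9 kcal/mol and that of the trifluoroacetyl member -43.7 kcal/mol; the difference comes to 1.8 kcal/mol, and the lower value belongs to the trifluoroacetyl member. In a conductor-like polarizable continuum model of toluene, -38.8 kcal/mol is computed as the reaction energy of the methoxycarbonyl member, -39.7 kcal/mol as that of the trifluoroacetyl member, 0.9 kcal/mol from each other: no lower member is named. On paper, the trifluoroacetyl member's reaction forwards and the methoxycarbonyl member's backwards add up to an exchange, whose energy is the trifluoroacetyl member's reaction energy less the methoxycarbonyl member's. As the medium changes, the methoxycarbonyl member's reaction energy shifts by +3.1 kcal/mol, the trifluoroacetyl member's by +4.0 kcal/mol; that takes the difference from -1.8 kcal/mol to -0.9 kcal/mol: a change of 0.9 kcal/mol. The count for this class covers 289 pairs built from 214 reactions: the median shift of a reaction energy is 3.3 kcal/mol in size, the median change of a difference 0.5 kcal/mol; eight in ten differences change by 0.9 kcal/mol or less; a lower member is named in the gas phase in 224 pairs; in the conductor-like model of toluene that member stays lower in 207, gives way in none, and the call is too close in 17; this pair is part of that count. Given a further pair from this class, estimate the difference in the conductor-like model of toluene by the one in the gas phase; eight times out of ten the two lie within 0.9 kcal/mol; the ranking is kept in 207 of 224 ranked pairs; the 0.5 kcal/mol of a difference compares with 3.3 kcal/mol for a reaction energy on its own: at least double; the accuracy of the continuum model is not what these counts test. This pair's own difference changes by 0.9 kcal/mol between the two settings, within the rule's 0.9 kcal/mol; in the gas phase the lower reaction energy belongs to the trifluoroacetyl member; in the conductor-like model of toluene the call is too close.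

How often such an estimate holds was counted on some computed cases of the class; for further cases it may hold less often.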